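`O=[C:8]1[CH:3]=CC[NH:9]1`

Take the ring of four atoms, C3, C8, N9 and H9, that the reacting atoms form at the saddle point of this reaction: `O=[C:8]1[CH:3]=CC[NH:9]1>>O=[C:8]=[N:9]CC=[CH2:3]`. In this step, as in every member of its class, a carbon-hydrogen bond forms, a carbon-carbon bond breaks, a hydrogen-nitrogen bond breaks and a carbon-nitrogen single bond becomes a double bond; the members are steps that start from one molecule, all from two public data sets and recomputed here. In the steps of one class the same bonds change and the same ones share an atom; the members have at most 9 non-hydrogen atoms.

What do you start from? A cyclic amide with five ring atoms, `O=[C:8]1[CH:3]=CC[NH:9]1`: N9, C8, C3, a second alkene carbon and a methylene carbon bonded back to N9. What sits at the reacting atoms? C8 bears the carbonyl oxygen and is bonded to both C3 and N9. C3 bears one hydrogen and has its double bond to the second alkene carbon. N9 bears H9, the one hydrogen on nitrogen, and the methylene carbon. Now you can name the changes. C8-C3 breaks, and the five-membered ring opens. N9-H9 breaks, and C3-H9 forms, in the same step. C8-N9 rises to a double bond. What do you end with? Allyl isocyanate, `[CH2:3]=CC[N:9]=[C:8]=O`, an open chain. New in it are the isocyanate group, where C8 has a double bond to oxygen and another to N9, and the terminal alkene carbon C3, which now bears the former H9 and one further hydrogen. N9 now bears no hydrogen.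

One level throughout, B3LYP-D3(BJ)/def2-SVP, geometries and harmonic frequencies included; 298.15 K, an ideal gas at 1 atm; in this class one molecule passes through the saddle point; each barrier is taken from the minimum at the reactant end of the path. The Gibbs free energy of activation is the electronic barrier plus the changes in zero-point energy and thermal enthalpy, plus the entropy term, which is minus the temperature times the change in entropy. This step has an electronic barrier of 92.3 kcal/mol; in free energy it stands at 87.5 kcal/mol: a correction of -4.8 kcal/mol. Four in five of 163 counted steps of the class show a correction from -7.4 kcal/mol to -3.5 kcal/mol, median -5.2 kcal/mol; this step's correction lies inside that range. With 5.2 kcal/mol taken off, the electronic barrier met the barrier in free energy within 2.2 kcal/mol in at least four of five counted steps; the same serves for a further step of the class. 92.3 kcal/mol less 5.2 kcal/mol leaves 87.1 kcal/mol; computed: 87.5 kcal/mol; the gap, 0.4 kcal/mol, lies inside the margin.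

How often such an estimate holds was counted on some computed cases of the class; for further cases it may hold less often.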